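What has to be known about the step drawn as `FC(F)(F)/[C:6](=[CH:8]/[C:4](Cl)=[CH2:5])[CH3:7]>>FC(F)(F)[C:6](/[CH:8]=[C:4](/Cl)[CH3:5])=[CH2:7]`? The forecaster pictured H7 passing over the chain of C6, C8 and C4 in a cyclic transition state. The step drawn here, read from left to right, is a [1,5]-sigmatropic hydrogen shift.

The drawing itself settles a few things. On the left, H7 is bonded to the methyl carbon C7, and C6-C8 and C4-C5 are the double bonds. On the right, the former H7 is bonded to C5, and C7-C6 and C8-C4 are the double bonds. The trifluoromethyl group stays on C6 and the chlorine stays on C4, so neither group sits on a carbon that exchanges the hydrogen.

Everything beyond that has to be asked. What would those two groups do to the height of the climb? The forecaster reasoned that both would withdraw electron density from the pi system. It reasoned that this should nudge the barrier upward from what a hydrogen shift of this kind would need anyway.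

Where would the saddle point sit between the two ends? The forecaster judged that the overall reaction would be close to thermoneutral. It reasoned that each side would offer one trisubstituted double bond and one disubstituted double bond, with the chlorine and the trifluoromethyl group merely swapping alkenes. With no strong push either way, the transition state should sit centrally, and the forming and breaking bonds should be of nearly equal length.

Which of the two contacts would then be the longer? The forecaster reasoned that the chlorine on C4 would make C5 slightly less nucleophilic and the product slightly less stable, so H7-C5 should be marginally longer than H7-C7, but the argument from stability is mistaken: by the Hammond postulate, a less stable product implies a later saddle point with a shorter forming bond.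

Those are expectations, and each needs its number. How long is the bond that has to break? The optimised reactant shows H7-C7 measuring 1.10 Å at the reactant end of the path. The saddle point then has H7-C7 measuring 1.43 Å at the transition state. The forecast of 1.42 Å for H7-C7 is 0.01 Å shorter than the calculated value and counts as a hit.

What of the bond that forms, seen at that same point? The optimised saddle point has H7-C5 measuring 1.42 Å. The forecast of 1.44 Å for H7-C5 is 0.02 Å longer than the calculated value and counts as a hit. Where does that contact settle? The path closes with H7-C5 measuring 1.10 Å at the product end of the path.

Lengths are one measure of a bond, and a second one comes from the electrons: by bond order is meant the Wiberg bond order in the IAO basis, by charge the IAO charge, at B3LYP-D3(BJ)/def2-SVP. What does this second measure say of the two bonds to H7? The transition state has H7-C5 with a bond order of 0.47 at the transition state and H7-C7 with a bond order of 0.46. Set against the ends of the path, H7-C5 stands at 49% of its change in bond order, and H7-C7 stands at 52% of its change in bond order. The two forming and breaking bonds have made 51% of their change in bond order on average, beside a synchronicity of 0.97 at the transition state.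

Where, then, does the saddle point sit? The blind forecast that the transition state would be central holds: the saddle point is central. At the transition state, H7-C7 and H7-C5 are about equally far along, and the path runs in one stage.

The carbon chain has to be questioned as well. On the drawing, C7-C6 rises to a double bond, C6-C8 drops to a single bond, C8-C4 rises to a double bond and C4-C5 drops to a single bond. What stands at the transition state? Its structure has C7-C6 with a bond order of 1.35 at the transition state and C8-C4 with a bond order of 1.41. Beside them stand C6-C8 with a bond order of 1.44 and C4-C5 with a bond order of 1.36.

Does the travelling hydrogen carry a different charge on the way? The calculation sets a charge of 0.15 e on H7 at the reactant end of the path beside a charge of 0.15 e on H7 at the transition state. And the carbon that gives it up? On that atom stand a charge of -0.40 e on C7 at the reactant end of the path and a charge of -0.35 e on C7 at the transition state.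

That leaves the energy, the one thing that no length can supply. The convention comes before any figure: unless something else is named, an energy here is an electronic energy at ωB97M-V/def2-TZVP on geometries from B3LYP-D3(BJ)/def2-SVP in the gas phase and a barrier is counted from the reactant at its lowest located minimum. How do the two ends of the step compare? The step comes with a reaction energy that comes to -1.3 kcal/mol in electronic energy between the reactant and the product, each at its lowest located minimum at ωB97M-V/def2-TZVP//B3LYP-D3(BJ)/def2-SVP in the gas phase.

How much does the climb between them depend on the surroundings? Going from the gas phase to the SMD (solvation model based on density) continuum model of toluene at B3LYP-D3(BJ)/def2-SVP, in electronic energy, moves the barrier, counted from the reactant at its lowest located minimum, by 0.4 kcal/mol: the two values count as about the same. Going from the gas phase to the SMD (solvation model based on density) continuum model of acetonitrile at B3LYP-D3(BJ)/def2-SVP, in electronic energy, moves the barrier, counted from the reactant at its lowest located minimum, by 0.7 kcal/mol: the two values count as about the same.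

And how much depends on the method? Keeping the structures of the saddle point and of the minima on both sides as B3LYP-D3(BJ)/def2-SVP gave them, the barrier in electronic energy above the reactant at its lowest located minimum in the gas phase is 34.5 kcal/mol at B3LYP-D3(BJ)/def2-SVP, 37.3 kcal/mol at M06-2X/6-311+G(d,p), 32.6 kcal/mol at PBE0-D3(BJ)/def2-SVP, 36.4 kcal/mol at ωB97X-D/6-311+G(d,p) and 37.4 kcal/mol at ωB97M-V/def2-TZVP. The blind forecast of 38.0 kcal/mol for the barrier in electronic energy above the reactant at its lowest located minimum at ωB97M-V/def2-TZVP//B3LYP-D3(BJ)/def2-SVP in the gas phase lies 0.6 kcal/mol over the calculated value and counts as a hit.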